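`[H]/[N:1]=[C:3](\C)C(C)C.[H]/N=[CH:7]/[NH2:4]`

Student: How far does the barrier of this hydrogen transfer depend on the level at which it is evaluated?

Tutor: Look at the ring in which the bonds change. At the saddle point the reacting atoms N1, C3, H7, C7, N4 and H4 form a ring of six atoms. The whole step is `[H]/[N:1]=[C:3](\C)C(C)C.[H]/N=[CH:7]/[NH2:4]>>CC(C)[CH:3](C)[NH2:1].N=[C:7]=[NH:4]`. The imine `[H]/[N:1]=[C:3](\C)C(C)C` carries a double bond between C3 and N1. Its partner `[H]/N=[CH:7]/[NH2:4]` holds H7 on C7 and H4 on N4, and C7 and N4 are direct neighbours. Now go round the ring. C7-H7 breaks and C3-H7 forms, which places that hydrogen on the imine carbon. N4-H4 breaks and N1-H4 forms, which places the other hydrogen on the imine nitrogen. C3-N1 drops to a single bond, and what was the imine is now the amine `CC(C)C(C)N`. N4-C7 rises to a double bond, and what remains of the partner is `N=C=N`.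

The saddle point and the minima on both sides were optimised at B3LYP-D3(BJ)/def2-SVP; each further level is a single point on those geometries. Before any energy, the convention: energies are given in electronic energy at B3LYP-D3(BJ)/def2-SVP in the gas phase, unless something else is named, and a barrier is counted from the separated molecules.

What is open, then? Which way does the barrier shift when this step is evaluated at each of the three further levels, and by how much? How high is the barrier itself at each of them?

Take the shifts in turn, starting with the level whose name stands closest to that of the geometry's own. For this saddle point, in electronic energy in the gas phase, the change from B3LYP-D3(BJ)/def2-SVP to B3LYP/def2-SVP//B3LYP-D3(BJ)/def2-SVP raises the barrier, counted from the separated molecules, by 6.7 kcal/mol. Going on to the next name, in electronic energy in the gas phase, the change from B3LYP-D3(BJ)/def2-SVP to M06-2X/def2-TZVP//B3LYP-D3(BJ)/def2-SVP raises the barrier, counted from the separated molecules, by 9.8 kcal/mol. For the remaining level, in electronic energy in the gas phase, the change from B3LYP-D3(BJ)/def2-SVP to ωB97M-V/def2-TZVP//B3LYP-D3(BJ)/def2-SVP raises the barrier, counted from the separated molecules, by 11.2 kcal/mol.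

Now the barriers themselves, in the same order of levels. According to the calculation, the barrier in electronic energy above the separated molecules in the gas phase, always with the saddle point and the minima on both sides as optimised at B3LYP-D3(BJ)/def2-SVP, comes to 34.2 kcal/mol at B3LYP-D3(BJ)/def2-SVP, 40.9 kcal/mol at B3LYP/def2-SVP, 44.0 kcal/mol at M06-2X/def2-TZVP and 45.4 kcal/mol at ωB97M-V/def2-TZVP.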